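In `CC(=O)OCC[C:8]#[CH:3].C[S:4][OH:9]>>CC(=O)OCC/[CH:8]=[CH:3]/[S@:4](C)=[O:9]`, the bonds to be made are C8-H9 and C3-S4, and the bond to be broken is O9-H9.

As drawn, from left to right, this step is a syn addition of a sulfenic acid to an alkyne over five centres, giving the vinyl sulfoxide.

What stands on the left? One molecule, `[CH:3]#[C:8]CCOC(C)=O`, is an acetate ester whose two-carbon chain ends in a terminal alkyne. C8 is the inner alkyne carbon, attached to that chain, and C3 is the outer one, which carries its own hydrogen. The other molecule, `C[S:4][OH:9]`, is methanesulfenic acid, in which H9 sits on O9 and O9 on S4.

Where do these atoms end up? On the product side, the former H9 is bonded to the inner carbon C8, and S4 to the outer carbon C3.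

What stands on the right? A single molecule, `CC(=O)OCC/[CH:8]=[CH:3]/[S@:4](C)=[O:9]`, in which C8-C3, a triple bond in the alkyne, is drawn as a double bond. Across that double bond, the chain on C8 and S4 on C3 are drawn trans to each other.

What has changed at sulfur? S4 now has carbon neighbours on two sides, the methyl group and C3. O9 has no hydrogen, and the sulfur-oxygen link is drawn as a double bond. S4 is drawn as a stereocentre with one defined configuration.

A reaction energy here is the product side's energy less the reactant side's, taken between the separate, relaxed molecules of the two sides; in this class two molecules become one; everything here is at B3LYP-D3(BJ)/def2-SVP in the gas phase, the geometries and harmonic frequencies too.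

In electronic energy the reaction energy is -27.0 kcal/mol, with zero-point energy -24.0 kcal/mol: this step's correction comes to +3.0 kcal/mol.

Zero-point energy is what vibrations hold even at absolute zero; where two molecules join, part of their translation and rotation turns into new vibrations, which add to the product side's zero-point energy.

Over 22,029 computed steps of every class in which two molecules become one (up to 28 non-hydrogen atoms), the median of the corrections is +4.5 kcal/mol and four in five fall between +3.4 kcal/mol and +5.6 kcal/mol; for a step whose class is not counted, that gives: electronic reaction energy plus 4.5 kcal/mol, margin 1.1 kcal/mol. That count is mostly of cycloadditions, though, and a whole class of any kind can lie outside its margin.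

The 289 steps counted for this class have their median correction at +2.9 kcal/mol, and four in five of the corrections lie between +2.7 kcal/mol and +3.1 kcal/mol; this step's own correction lies inside that range.

The class's rule gives a further step's reaction energy with zero-point energy as its electronic reaction energy plus 2.9 kcal/mol, give or take 0.2 kcal/mol, as far as that range reaches from the median; what the margin covers is the correction's spread, not the error of a reaction energy.

For this step the coarser estimate is -22.5 kcal/mol, the computed value -24.0 kcal/mol: 1.5 kcal/mol away, outside the coarser rule's margin of 1.1 kcal/mol.

The class's rule, worked likewise: -27.0 kcal/mol plus 2.9 kcal/mol gives -24.1 kcal/mol, 0.1 kcal/mol from the computed -24.0 kcal/mol, inside the class's margin of 0.2 kcal/mol; on this step the class's rule is the closer of the two.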